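`C[Si](C)(C)C[C:3]1=[CH:8][C:9](=O)[C@H:6]1Cl`

Start with what hangs on the ring. The reactant is a four-membered ring ketone with two substituents. C6 bears a chlorine and one hydrogen, and it is bonded directly to the carbonyl carbon C9. C3, the other ring neighbour of C6, bears a trimethylsilylmethyl group. Its ring double bond runs to C8, which holds one hydrogen and links back to C9. So the chlorine stands on a ring carbon bonded to both C9 and C3, and the silicon stays one carbon removed from the ring.

The reaction as drawn is `C[Si](C)(C)C[C:3]1=[CH:8][C:9](=O)[C@H:6]1Cl>>C[Si](C)(C)C/[C:3]([CH:8]=[C:9]=O)=[CH:6]/Cl`. As drawn, from left to right, this step is an electrocyclic ring opening of a cyclobutenone to a vinylketene.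

Reading across the arrow, C9-C6 breaks, and that is the one bond lost. C9-C8 rises to a double bond, which leaves the ketene carbon C9 with two double bonds, one to oxygen and one to C8. C3-C6 rises to a double bond, and C8-C3 drops to a single bond. The chlorine ends up on an alkene carbon, and the methylene of the silyl group stays on C3.

As a bench chemist I want a price for that step, and I want to see how the quoted price varies with the level behind it. The saddle point and the minima on both sides were optimised at B3LYP-D3(BJ)/def2-SVP in gas phase, and every other level here is a single point on those structures. How high is the barrier there? Where does the product stand against the reactant? And what do the other two levels give for each?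

Energies are given in electronic energy at B3LYP-D3(BJ)/def2-SVP in the gas phase, unless something else is named, and a barrier is counted from the reactant at its lowest located minimum. For the step itself, the calculation gives a barrier in electronic energy above the reactant at its lowest located minimum at B3LYP-D3(BJ)/def2-SVP in the gas phase that comes to 33.0 kcal/mol. Between reactant and product it finds a -1.2 kcal/mol reaction energy in electronic energy between the separate, relaxed molecules of the two sides at B3LYP-D3(BJ)/def2-SVP in the gas phase.

Now I keep the functional and change just the basis set. That single point brings a barrier in electronic energy above the reactant at its lowest located minimum at B3LYP-D3(BJ)/def2-TZVP//B3LYP-D3(BJ)/def2-SVP in the gas phase that comes to 31.5 kcal/mol. For the two sides, it brings a -1.9 kcal/mol reaction energy in electronic energy between the separate, relaxed molecules of the two sides at B3LYP-D3(BJ)/def2-TZVP//B3LYP-D3(BJ)/def2-SVP in the gas phase. In electronic energy in the gas phase, the change from B3LYP-D3(BJ)/def2-SVP to B3LYP-D3(BJ)/def2-TZVP//B3LYP-D3(BJ)/def2-SVP lowers the barrier, counted from the reactant at its lowest located minimum, by 1.5 kcal/mol.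

The last level changes the functional and keeps that basis set. The step then carries a barrier in electronic energy above the reactant at its lowest located minimum at ωB97X-D/def2-TZVP//B3LYP-D3(BJ)/def2-SVP in the gas phase that comes to 36.6 kcal/mol. Reactant and product are then separated by a 2.5 kcal/mol reaction energy in electronic energy between the separate, relaxed molecules of the two sides at ωB97X-D/def2-TZVP//B3LYP-D3(BJ)/def2-SVP in the gas phase. In electronic energy in the gas phase, the change from B3LYP-D3(BJ)/def2-SVP to ωB97X-D/def2-TZVP//B3LYP-D3(BJ)/def2-SVP raises the barrier, counted from the reactant at its lowest located minimum, by 3.7 kcal/mol.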